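In `C[C@H](C[CH3:1])/[CH:6]=[NH+:2]\[CH-:4]N` the reacting atoms lie at the two ends of an open chain. C4 is a carbon drawn with a negative formal charge; it bears an amino group and is bonded to N2, which is drawn with a positive formal charge and a double bond to C6. C6 in turn is attached to a stereocentre that carries a methyl group and an ethyl group, and C1 is the terminal methyl carbon of that ethyl group, with H1 among its hydrogens. In the product `CC1C[CH2:1][CH:4](N)[NH:2][CH2:6]1`, C1 is bonded to C4, so a six-membered ring containing N2 is closed, and the former H1 stands on C6. Read from the drawings, C4-C1 forms, C6-H1 forms and C1-H1 breaks, while C6-N2 drops to a single bond, all in the same step. At the saddle point the reacting atoms form a ring of five atoms. The saddle point and the minima on both sides of it were optimised at B3LYP-D3(BJ)/def2-SVP in the gas phase; each further level enters as a single point on those structures.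

Two questions are open. How high is the barrier for breaking a bond between carbon and hydrogen while the ring closes? By how much does that number differ among the levels applied to this saddle point?

As to convention, energies are given in electronic energy at B3LYP-D3(BJ)/def2-SVP in the gas phase, unless something else is named, and a barrier is counted from the minimum at the reactant end of the path. The dispersion term comes first: at B3LYP-D3(BJ)/def2-SVP, in electronic energy, the D3(BJ) dispersion term lowers the barrier, counted from the minimum at the reactant end of the path, by 1.3 kcal/mol. For the next level, in electronic energy in the gas phase, the change from B3LYP-D3(BJ)/def2-SVP to M06-2X/def2-TZVP//B3LYP-D3(BJ)/def2-SVP raises the barrier, counted from the minimum at the reactant end of the path, by 3.6 kcal/mol. For the remaining one, in electronic energy in the gas phase, the change from B3LYP-D3(BJ)/def2-SVP to ωB97M-V/def2-TZVP//B3LYP-D3(BJ)/def2-SVP raises the barrier, counted from the minimum at the reactant end of the path, by 1.7 kcal/mol.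

The barriers themselves can then be set side by side: keeping the structures of the saddle point and of the minima on both sides as B3LYP-D3(BJ)/def2-SVP gave them, the barrier in electronic energy above the minimum at the reactant end of the path in the gas phase is 35.8 kcal/mol at B3LYP-D3(BJ)/def2-SVP, 37.1 kcal/mol at B3LYP/def2-SVP, 39.5 kcal/mol at M06-2X/def2-TZVP and 37.5 kcal/mol at ωB97M-V/def2-TZVP.

The reaction energies are a separate matter. The geometry's own level yields a reaction energy of -44.1 kcal/mol in electronic energy between the minima at the two ends of the path at B3LYP-D3(BJ)/def2-SVP in the gas phase. With the dispersion term left out, the calculation gives a reaction energy of -42.6 kcal/mol in electronic energy between the minima at the two ends of the path at B3LYP/def2-SVP//B3LYP-D3(BJ)/def2-SVP in the gas phase. The single points then return a reaction energy of -49.1 kcal/mol in electronic energy between the minima at the two ends of the path at M06-2X/def2-TZVP//B3LYP-D3(BJ)/def2-SVP in the gas phase and a reaction energy of -52.2 kcal/mol in electronic energy between the minima at the two ends of the path at ωB97M-V/def2-TZVP//B3LYP-D3(BJ)/def2-SVP in the gas phase.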